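`C[N:6]1[CH:9]=[C:2](C=O)[C:8](=[O:1])[C:3]1=[O:4]`

Take a look at the drawing, everyone: you have a five-membered ring. N6 carries a methyl group, C9 a hydrogen and C2 a formyl group. Next to C2 sit two carbonyl carbons side by side, C8 with O1 and C3 with O4, and C3 closes the ring back to N6. Here is the step: `C[N:6]1[CH:9]=[C:2](C=O)[C:8](=[O:1])[C:3]1=[O:4]>>C/[N:6]=[CH:9]/[C:2](C=O)=[C:8]=[O:1].[C-:3]#[O+:4]`. The step drawn here, read from left to right, is a loss of carbon monoxide from a pyrrole-2,3-dione to an imidoylketene. What breaks? N6-C3 and C3-C8 break, so C3 departs with O4. In the drawing N6-C9 rises to a double bond, C2-C9 drops to a single bond, C8-C2 rises to a double bond, and C3-O4 rises to a triple bond.

What could you say with only these structures? The forecaster reasoned that a bond between two adjacent carbonyl carbons should be weak. It argued that N6-C3 would resist stretching until late, since donation from the nitrogen lone pair should reinforce it. So C3-C8 was expected to lengthen ahead of N6-C3, and the path should run in two stages through one saddle point. The forecaster judged that the transition state would be central. It reasoned that little bond formation would pay for the breaking at the saddle point, and that the gain in conjugation would arrive mostly behind it. The forecaster concluded that the barrier would be the price of a ring bond largely broken.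

Now to the calculation. Energies are given in electronic energy at B3LYP-D3(BJ)/def2-SVP in the gas phase and a barrier is counted from the minimum at the reactant end of the path, unless something else is named. One more convention: by bond order is meant the Wiberg bond order in the IAO basis.

Put your eye on C3, the atom held by N6 and C8: once 3% of the stretch of the path in which the bonds change lies behind, the electronic energy at B3LYP-D3(BJ)/def2-SVP in the gas phase has come to 7.7 kcal/mol above the minimum at the reactant end of the path; N6-C3 measures 1.46 Å (bond order 1.01), C3-C8 measures 1.69 Å (0.80).

Where does the transition state lie? The transition state is reached at 59% of the stretch of the path in which the bonds change. The blind forecast that the transition state would be central does not hold: early or late is judged here by the bond orders: on average the two breaking bonds have come 74% of their way at the transition state (early under 40%, late over 60%), which makes it late; the place on the way, in per cent of the stretch, is a second measure.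

Do N6-C3 and C3-C8 change in turn? N6-C3 reaches half of its change at 34% of the stretch of the path in which the bonds change, and C3-C8 reaches half of its change at 43% of that stretch. The blind forecast that C3-C8 would change before N6-C3 along the path has these numbers leaning against it: they put N6-C3 ahead, though not by enough on every measure for a firm call.

And the shape of the whole path? The forecast that the path would run in two stages does not hold: the path has a single stage.

How high is the climb? The calculation arrives at a barrier that comes to 37.0 kcal/mol in electronic energy above the minimum at the reactant end of the path at ωB97M-V/def2-TZVP//B3LYP-D3(BJ)/def2-SVP in the gas phase. The path itself carries a barrier that comes to 38.7 kcal/mol in electronic energy above the minimum at the reactant end of the path at B3LYP-D3(BJ)/def2-SVP in the gas phase. The blind forecast of 34.0 kcal/mol for the barrier in electronic energy above the minimum at the reactant end of the path at B3LYP-D3(BJ)/def2-SVP in the gas phase lies 4.7 kcal/mol under the calculated value.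

Now look again at N6, C3 and C8: once 74% of the stretch of the path in which the bonds change lies behind, the electronic energy at B3LYP-D3(BJ)/def2-SVP in the gas phase has come to 38.0 kcal/mol above the minimum at the reactant end of the path; N6-C3 measures 2.34 Å (bond order 0.17), C3-C8 measures 2.46 Å (0.13). The point at 74% of that stretch is not the path's end: its energy stands 5.4 kcal/mol above the minimum at the product end of the path. The step as a whole has a reaction energy that comes to 32.6 kcal/mol in electronic energy between the minima at the two ends of the path at B3LYP-D3(BJ)/def2-SVP in the gas phase. On the same geometries the more reliable ωB97M-V/def2-TZVP gives this step a reaction energy of +24.0 kcal/mol.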